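`C[C:10]([CH3:7])=[C:9](C)[CH-:4][N+:6]#[C:5]c1cccc(C#N)c1`

Which bonds have to be made and broken here? You need H7-C5 to form and H7-C7 to break, and you can read both off the reaction as drawn: `C[C:10]([CH3:7])=[C:9](C)[CH-:4][N+:6]#[C:5]c1cccc(C#N)c1>>C[C:10](=[CH2:7])/[C:9](C)=[CH:4]\[N:6]=[CH:5]\c1cccc(C#N)c1`. As drawn, from left to right, this step is a [1,6] shift of hydrogen from a methyl group, cis to the dipole on the far carbon of the vinyl group, to the nitrile carbon of a C-vinyl nitrile ylide, giving a 2-azatriene.

Now look at the reactant with me. Where are the charges? C4 is a carbon with one hydrogen and a formal minus charge, and its neighbour N6 carries a formal plus charge and is triply bonded to C5. What does C5 bear? You see one substituent, a benzene ring with a cyano group in the meta position. Go the other way from C4 and you reach C9, which bears a methyl group and is double-bonded to C10. C10 carries two methyl groups, and one of them, C7, is the carbon that bears H7. Count the atoms from C7 through C10, C9, C4 and N6 to C5 and you get six.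

And what is new in the product? C5 now bears the former H7 and is doubly bonded to N6, and C7 is a methylene end. C7-C10 rises to a double bond, C9-C4 rises to a double bond, and C10-C9 drops to a single bond. C4 and N6 carry no formal charge in the product.

Both barriers are electronic energies in the gas phase, counted from the reactant at its lowest located minimum, on geometries from B3LYP-D3(BJ)/def2-SVP. +1.4 kcal/mol: by so much this step's barrier moves from B3LYP-D3(BJ)/def2-SVP, 11.6 kcal/mol, to B3LYP-D3(BJ)/def2-TZVP, 13.0 kcal/mol. For that change the class's median is +1.4 kcal/mol over 166 steps computed alike; eight of ten lie between +1.1 kcal/mol and +1.7 kcal/mol; this step lies inside that span. The class's median added to the barrier at B3LYP-D3(BJ)/def2-SVP estimates the barrier at B3LYP-D3(BJ)/def2-TZVP for a next step computed alike, 0.3 kcal/mol being the allowance: in eight of ten cases or more a counted step stayed within the allowance. Left as they are, this step's two barriers are 1.4 kcal/mol apart; the sum comes to 13.0 kcal/mol with the median, 0.0 kcal/mol away: within the allowance. This step is itself among the 166 steps counted.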